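I start with the two molecules as drawn. In `O[CH:6]=[O:4]`, C6 carries a hydroxyl group and one hydrogen, and it is double-bonded to O4. In `C=[N:3][CH:9]=C`, N3 is double-bonded to a methylene end and single-bonded to C9. C9 carries one hydrogen and a double bond to a methylene end of its own. Now the product, `C=[N:3][C@H:6](O)[O:4][CH:9]=C`. C6 bears N3, O4, the hydroxyl group and its hydrogen. O4 links C6 and C9. I read off the changes. C6-N3 forms. O4-C9 forms. C9-N3 breaks. C6-O4 drops to a single bond. So the vinyl group leaves nitrogen and ends up on oxygen, while the methylene end on N3 stays where it is. At the saddle point, C6, O4, C9 and N3 form a ring of four atoms.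

I fix the geometry next. The saddle point and the minima on both sides were optimised at B3LYP-D3(BJ)/def2-SVP. Every other level is a single point on those geometries. Two questions are open. How high is this saddle point at each level? How far does each single point stand from the geometry's own level?

Energies are given in electronic energy at B3LYP-D3(BJ)/def2-SVP in the gas phase, unless something else is named, and a barrier is counted from the separated molecules. I begin with the level of the geometry. The calculation gives a barrier of 59.6 kcal/mol in electronic energy above the separated molecules at B3LYP-D3(BJ)/def2-SVP in the gas phase. Then I take the single points one at a time. The first single point has a barrier of 63.6 kcal/mol in electronic energy above the separated molecules at B3LYP/def2-SVP//B3LYP-D3(BJ)/def2-SVP in the gas phase. Now I change both functional and basis set, which brings a barrier of 59.3 kcal/mol in electronic energy above the separated molecules at M06-2X/def2-TZVP//B3LYP-D3(BJ)/def2-SVP in the gas phase. The third single point has a barrier of 59.2 kcal/mol in electronic energy above the separated molecules at ωB97M-V/def2-TZVP//B3LYP-D3(BJ)/def2-SVP in the gas phase.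

That leaves the second question, and I keep the same order. Going from B3LYP-D3(BJ)/def2-SVP to B3LYP/def2-SVP//B3LYP-D3(BJ)/def2-SVP, in electronic energy in the gas phase, raises the barrier, counted from the separated molecules, by 4.0 kcal/mol. I move to the next single point. Going from B3LYP-D3(BJ)/def2-SVP to M06-2X/def2-TZVP//B3LYP-D3(BJ)/def2-SVP, in electronic energy in the gas phase, moves the barrier, counted from the separated molecules, by 0.3 kcal/mol, which counts as about the same. One single point remains. Going from B3LYP-D3(BJ)/def2-SVP to ωB97M-V/def2-TZVP//B3LYP-D3(BJ)/def2-SVP, in electronic energy in the gas phase, moves the barrier, counted from the separated molecules, by 0.4 kcal/mol, which counts as about the same.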